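The ester in `C[C:9](=[O:2])[O:1][C@@H:5](c1cccc(Cl)c1)[CH3:8]>>C[C:9]([OH:2])=[O:1].Clc1cccc([CH:5]=[CH2:8])c1` has an acetyl group on O1, and on the other side of that oxygen stands C5, which bears a phenyl ring with a chlorine in the meta position. As drawn, from left to right, this step is an ester pyrolysis (syn elimination of an acid from a carboxylic or carbonic ester).

What sits at each reacting atom? C5 carries four different groups: O1, the aryl ring, a hydrogen and C8. The drawing gives it a fixed configuration. C8 is a methyl carbon bonded to C5, with three hydrogens, one of them H8. C9 is the carbonyl carbon, singly bonded to O1 and doubly bonded to O2, and its third partner is a methyl group. O2 bears no hydrogen in the ester.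

Which bonds break and which form? Two bonds break: H8-C8 and C5-O1. One bond forms: H8-O2. C8-C5 rises to a double bond. O1-C9 rises to a double bond, and C9-O2 drops to a single bond. The aryl ring, its chlorine and the methyl group on C9 keep all their bonds.

What do the reacting atoms make at the saddle point? They form a ring of six atoms, running O2, H8, C8, C5, O1, C9 and back to O2.

What comes out? Two molecules leave the step. One is acetic acid, `C[C:9](=[O:1])[OH:2]`, with the former H8 on O2 and with O1 as its carbonyl oxygen. The other is the chlorinated styrene `[CH2:8]=[CH:5]c1cccc(Cl)c1`, whose new double bond joins C5, now bearing the aryl ring and one hydrogen, to C8, now bearing two hydrogens. The stereocentre at C5 is gone.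

The geometries come from B3LYP-D3(BJ)/def2-SVP; the barriers, electronic energies in the gas phase, count from the reactant at its lowest located minimum. -0.2 kcal/mol: by so much this step's barrier moves from B3LYP/def2-SVP, 44.1 kcal/mol, to B3LYP-D3(BJ)/def2-SVP, 43.9 kcal/mol. Over 95 steps of the class, computed alike, that change has a median of -0.2 kcal/mol; its middle eight tenths run from -1.1 kcal/mol to +0.7 kcal/mol: this step lies inside that span. The class's median move, -0.2 kcal/mol, is small: what counts on a next step of this class computed alike is the allowance: the barrier at B3LYP/def2-SVP with the median added came within 0.9 kcal/mol of the barrier at B3LYP-D3(BJ)/def2-SVP in eight of ten or more of these steps. For this step the sum is 43.9 kcal/mol and the barrier at B3LYP-D3(BJ)/def2-SVP 43.9 kcal/mol: 0.0 kcal/mol apart, within the allowance; without the median added the miss is 0.2 kcal/mol; this step is one of the 95 steps counted.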